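`c1ccc(-[c:3]2nc[cH:8][n:5][n:4]2)cc1.OC[C:6]#[CH:1]`

A phenyl group sits on C3 and a hydrogen on C8 of the ring in `c1ccc(-[c:3]2nc[cH:8][n:5][n:4]2)cc1`, and a hydroxymethyl group sits on C6 and a hydrogen on C1 of the alkyne `OC[C:6]#[CH:1]`. The whole step as drawn is `c1ccc(-[c:3]2nc[cH:8][n:5][n:4]2)cc1.OC[C:6]#[CH:1]>>OC[c:6]1[c:3](-c2ccccc2)nc[cH:8][cH:1]1.[N:5]#[N:4]`.

The step drawn here, read from left to right, is a Diels-Alder reaction of a triazine or pyridazine with an alkyne in which dinitrogen leaves in the same kinetic step. From the saddle point the path followed at this level leads down to the aromatic ring and dinitrogen and passes the bicyclic adduct's geometry without stopping at a minimum.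

On the left side, `c1ccc(-[c:3]2nc[cH:8][n:5][n:4]2)cc1` carries a six-membered ring of three carbon atoms and three nitrogen atoms. Going round from C3, the ring runs through N4, N5, C8, an unlabelled carbon bearing hydrogen and an unlabelled nitrogen that closes back onto C3. C3 therefore has two ring nitrogen atoms as neighbours, whereas C8 has one ring nitrogen and one ring carbon. The partner `[CH:1]#[C:6]CO` is a three-carbon alcohol: its hydroxyl oxygen is bonded to a methylene carbon, that carbon is bonded to C6, and a triple bond joins C6 to the chain end C1. On the right side, `OC[c:6]1[cH:1][cH:8]cn[c:3]1-c1ccccc1` is a pyridine, a six-membered ring with a single nitrogen atom, and its carbon sequence C3, C6, C1, C8 comes from both reactants. The second product, `[N:5]#[N:4]`, is dinitrogen, built from N4 and N5. Two bonds are new on the product side, C3-C6 and C8-C1. Two are gone, C3-N4 and N5-C8. N4-N5, a ring bond on the left, is a triple bond on the right, and C6-C1, the triple bond of the alkyne, is a ring bond of the pyridine. The carbon bearing the phenyl group and the carbon bearing the hydroxymethyl group are now neighbours in the new ring.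

All energies are electronic energies in the gas phase; a reaction energy is the difference between the separate, relaxed molecules of the two sides; both levels are run on one set of geometries, from B3LYP-D3(BJ)/def2-SVP. From B3LYP-D3(BJ)/def2-SVP to ωB97M-V/def2-TZVP this step's reaction energy goes from -96.7 kcal/mol to -98.4 kcal/mol: the reaction energy shifts by -1.7 kcal/mol. Among the 156 steps counted for this class, shifts run from -3.2 kcal/mol to -1.1 kcal/mol in eight cases of ten, with a median of -2.1 kcal/mol; this step is among those counted and lies inside that span. Given a further step of the class, the estimate of the reaction energy at ωB97M-V/def2-TZVP is the value at B3LYP-D3(BJ)/def2-SVP less 2.1 kcal/mol, with a margin of 1.1 kcal/mol, that span's farthest reach from its median; what the margin covers is the shift's spread among the counted steps, not the error of either level. This step by the rule: -96.7 kcal/mol less 2.1 kcal/mol comes to -98.8 kcal/mol; the calculation at ωB97M-V/def2-TZVP has -98.4 kcal/mol; the difference, 0.4 kcal/mol, is inside the margin.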